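Two bonds have to be made in `C/[N+:3]([O-:2])=[CH:4]/c1cccs1.N#CC[C:1]#[CH:8]>>C[N:3]1[O:2][C:1](CC#N)=[CH:8][C@H:4]1c1cccs1`: C4-C8 and O2-C1. C4 is the carbon of the nitrone that carries the thiophene ring. N3, bonded to C4, carries the methyl group and a formal positive charge, and O2, bonded to N3, carries the formal negative charge. On the alkyne, C8 is the terminal carbon and C1 bears the cyanomethyl group. C4-N3 drops to a single bond, and C8-C1 drops to a double bond. The ring of the product holds five atoms, namely N3, O2, C1, C8 and C4, and C4 is a stereocentre in it. The step drawn here, read from left to right, is a 1,3-dipolar cycloaddition of a nitrone to an alkyne.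

How high is the barrier of this step? How far does its value depend on the kind of energy quoted? And where does the path end?

Unless something else is named, barriers are counted from the complex of the two partners and given in electronic energy, in the gas phase, at ωB97M-V/def2-TZVP//B3LYP-D3(BJ)/def2-SVP. The saddle point of the step stands at a barrier that comes to 23.1 kcal/mol above the complex of the two partners, in electronic energy at ωB97M-V/def2-TZVP//B3LYP-D3(BJ)/def2-SVP in the gas phase. Zero-point energy is the first term to enter: going from electronic energy to electronic energy with zero-point energy at B3LYP-D3(BJ)/def2-SVP in the gas phase moves the barrier, counted from the complex of the two partners, by 0.1 kcal/mol: the two values count as about the same. Enthalpy is the next kind, and it carries a barrier that comes to 22.3 kcal/mol above the complex of the two partners, in enthalpy at ωB97M-V/def2-TZVP//B3LYP-D3(BJ)/def2-SVP in the gas phase. Free energy comes next, and in its harmonic form the step has a barrier that comes to 25.0 kcal/mol above the complex of the two partners, in free energy (harmonic, 1 atm) at ωB97M-V/def2-TZVP//B3LYP-D3(BJ)/def2-SVP in the gas phase. The same harmonic treatment at the other standard state gives a barrier that comes to 25.0 kcal/mol above the complex of the two partners, in free energy (harmonic, 1 M) at ωB97M-V/def2-TZVP//B3LYP-D3(BJ)/def2-SVP in the gas phase.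

The treatment of low modes after Grimme gives each vibration an entropy between that of a harmonic oscillator and that of a free rotor, closer to the rotor the softer the vibration, while zero-point energy and enthalpy stay harmonic. With the low modes handled this way, the step has a barrier that comes to 24.5 kcal/mol above the complex of the two partners, in free energy (low modes after Grimme, 1 atm) at ωB97M-V/def2-TZVP//B3LYP-D3(BJ)/def2-SVP in the gas phase. The other standard state gives a barrier that comes to 24.5 kcal/mol above the complex of the two partners, in free energy (low modes after Grimme, 1 M) at ωB97M-V/def2-TZVP//B3LYP-D3(BJ)/def2-SVP in the gas phase.

The path ends in the ring. The step shows a reaction energy of -36.7 kcal/mol between the minima at the two ends of the path, in electronic energy at ωB97M-V/def2-TZVP//B3LYP-D3(BJ)/def2-SVP in the gas phase. The same path has a reaction energy of -30.2 kcal/mol between the minima at the two ends of the path, in electronic energy at B3LYP-D3(BJ)/def2-SVP in the gas phase.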